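`COC(=O)C[N+:3]([CH-:7][CH:8]=[CH2:2])=[CH2:1]`

The bonds to be made and broken lie along the chain C1, N3, C7, C8, C2 in `COC(=O)C[N+:3]([CH-:7][CH:8]=[CH2:2])=[CH2:1]>>COC(=O)C[N:3]1[CH:7]=[CH:8][CH2:2][CH2:1]1`. The step drawn here, read from left to right, is a 1,5-electrocyclisation of a C-vinyl azomethine ylide. On the left stands an open-chain ylide. N3 carries a formal plus charge and a double bond to the methylene carbon C1, and its neighbour C7 carries a formal minus charge and one hydrogen. C7 is joined to C8, which bears one hydrogen and is double-bonded to the methylene end C2. The third substituent on N3 is a methylene group carrying a methyl ester. On the right stands a neutral molecule with a five-membered ring made of N3, C7, C8, C2 and C1. The one new bond is C1-C2, and it closes the ring. No bond is lost outright. N3-C1 drops to a single bond, C8-C2 drops to a single bond, and C7-C8 rises to a double bond. Both formal charges are gone on the product side, where N3 is bonded by single bonds to three carbons: C1, C7 and the methylene of the ester arm. By reaction energy is meant the difference between the reactant and the product, each at its lowest located minimum; the geometries come from B3LYP-D3(BJ)/def2-SVP and stay the same at both levels; electronic energies in the gas phase are used throughout. At B3LYP-D3(BJ)/def2-SVP this step's reaction energy is -38.8 kcal/mol; at ωB97M-V/def2-TZVP it is -45.9 kcal/mol; the shift is -7.1 kcal/mol. Among the 124 steps counted for this class, shifts run from -8.1 kcal/mol to -3.9 kcal/mol in eight cases of ten, with a median of -6.4 kcal/mol; this step is among those counted and lies inside that span. On a further step of the class, the estimate of the reaction energy at ωB97M-V/def2-TZVP is the value at B3LYP-D3(BJ)/def2-SVP less 6.4 kcal/mol, allowing 2.5 kcal/mol (how far the span above reaches from its median); the margin tells how well the one level can stand in for the other in this class, not how accurate either is. This step by the rule: -38.8 kcal/mol less 6.4 kcal/mol comes to -45.2 kcal/mol; at ωB97M-V/def2-TZVP the calculation gives -45.9 kcal/mol, a gap of 0.7 kcal/mol, inside the margin.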